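`[CH:7]#[N+:8][CH2-:4].CS[C:5](C)=[CH2:6]`

Two bonds have to be made. C7-C6 forms between the terminal carbon of `[CH:7]#[N+:8][CH2-:4]` and the methylene end of `[CH2:6]=[C:5](C)SC`. C4-C5 forms between the other carbon end and the alkene carbon that carries the methyl and methylthio groups. No bond breaks; C6-C5 drops to a single bond and C7-N8 drops to a double bond. The product `CS[C@]1(C)CC=NC1` holds a ring of five atoms.

How high is the saddle point of this step, and which of several correct answers is meant by that question? A convention comes before any figure: the level is ωB97M-V/def2-TZVP//B3LYP-D3(BJ)/def2-SVP in the gas phase and the energies are given in electronic energy, unless something else is named; a barrier is counted from the separated molecules.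

What is the bare climb? For the two partners the calculation finds an 8.2 kcal/mol barrier in electronic energy above the separated molecules at ωB97M-V/def2-TZVP//B3LYP-D3(BJ)/def2-SVP in the gas phase.

What does the vibrational ground level do to it? With that correction the same saddle point stands at a 9.4 kcal/mol barrier in electronic energy with zero-point energy above the separated molecules at ωB97M-V/def2-TZVP//B3LYP-D3(BJ)/def2-SVP in the gas phase.

And thermal energy? The next rung of the ladder is an 8.9 kcal/mol barrier in enthalpy above the separated molecules at ωB97M-V/def2-TZVP//B3LYP-D3(BJ)/def2-SVP in the gas phase.

How does the climb read in free energy? The computed value is a 21.2 kcal/mol barrier in free energy (harmonic, 1 atm) above the separated molecules at ωB97M-V/def2-TZVP//B3LYP-D3(BJ)/def2-SVP in the gas phase.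

The free energy of activation is the difference in free energy between the transition state and the chosen starting point, and it is the quantity that enters the rate constant.

Does the handling of the softest vibrations matter here? Treated the other way, they yield a 21.3 kcal/mol barrier in free energy (low modes after Grimme, 1 atm) above the separated molecules at ωB97M-V/def2-TZVP//B3LYP-D3(BJ)/def2-SVP in the gas phase.

What does the standard state do? At the other concentration the harmonic treatment arrives at a 19.3 kcal/mol barrier in free energy (harmonic, 1 M) above the separated molecules at ωB97M-V/def2-TZVP//B3LYP-D3(BJ)/def2-SVP in the gas phase.

From where is all this counted? The two molecules can meet in a complex ahead of the saddle point, and that complex is a starting point of its own. From it the climb comes out as a 12.0 kcal/mol barrier in electronic energy above the complex of the two partners at ωB97M-V/def2-TZVP//B3LYP-D3(BJ)/def2-SVP in the gas phase.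

How does the free energy read from this second zero? There the same transition state shows a 15.3 kcal/mol barrier in free energy (harmonic, 1 M) above the complex of the two partners at ωB97M-V/def2-TZVP//B3LYP-D3(BJ)/def2-SVP in the gas phase.

How far apart do the two zeros lie at the level of the geometry? In the optimisation, counted from the complex of the two partners the barrier in electronic energy at B3LYP-D3(BJ)/def2-SVP in the gas phase is 5.5 kcal/mol higher than counted from the separated molecules. One caution: in a basis of this size each partner borrows the other's basis functions once the two are close, which lowers the complex and the transition state by a few kcal/mol against the separated molecules (basis-set superposition).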